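In `C[O:8][C@:9](N)(O)[C@H:5](C)[O:3]C>>C[O:8][C@H:5](C)[C@:9](N)(O)[O:3]C`, C9-O3 forms, C5-O8 forms, C9-O8 breaks and C5-O3 breaks, all in the same step. Two carbon-oxygen bonds form and two carbon-oxygen bonds break: this step and the other members of its class, steps that start from one molecule, taken from two public data sets and computed anew, share this pattern of bonds. The class takes in which changing bonds share an atom and leaves out all else in a structure; in size the members go up to 9 non-hydrogen atoms. The reactant is a single neutral molecule with no ring and no formal charge as drawn, built on two neighbouring carbons, C9 and C5, both drawn as stereocentres. C9 carries a methoxy group through O8, an amino group and a hydroxyl group, and its fourth bond goes to C5. C5 carries a methoxy group through O3, a methyl group and a hydrogen atom, and its fourth bond goes to C9. C9 therefore holds three heteroatoms and C5 holds one. O8 and O3 each bear a methyl group. At the saddle point the reacting atoms C9, O3, C5 and O8 form a ring of four atoms. In the product, C9 bears the methoxy group through O3 beside its amino and hydroxyl groups, and C5 bears the methoxy group through O8 beside its methyl group and hydrogen atom. Barriers from the minimum at the reactant end of the path, in electronic energy, in the gas phase, on geometries optimised at B3LYP-D3(BJ)/def2-SVP. +5.1 kcal/mol: by so much this step's barrier moves from B3LYP-D3(BJ)/def2-SVP, 76.0 kcal/mol, to ωB97M-V/def2-TZVP, 81.1 kcal/mol. Eight of ten of the 127 steps of its class computed alike show a move between +0.9 kcal/mol and +5.3 kcal/mol, with a median of +3.4 kcal/mol: this step lies inside that span. In eight of ten or more of these steps the class's median, added to the barrier at B3LYP-D3(BJ)/def2-SVP, gave the barrier at ωB97M-V/def2-TZVP to within 2.5 kcal/mol: on a next step of the class computed alike allow for that much. This step's own barriers, 76.0 kcal/mol at B3LYP-D3(BJ)/def2-SVP and 81.1 kcal/mol at ωB97M-V/def2-TZVP, differ by 5.1 kcal/mol; the class's median added gives a sum of 79.4 kcal/mol, 1.7 kcal/mol away: within the allowance. This step is itself among the 127 steps counted.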